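In `C[N+:2](C)([O-:1])[CH2:4][C:6]#[C:7]c1ccco1` the atom N2 bears a formal positive charge, two methyl groups and O1, which bears the formal negative charge. The fourth group on N2 is the methylene C4, and C4 is bonded to C6 of the triple bond C7-C6. C6 carries C4 at one end, and C7 at the other end holds a furan ring. O1 and C7 are therefore linked through the chain of N2, C4 and C6.

The drawn product is `C[N:2](C)[O:1][C:7](c1ccco1)=[C:6]=[CH2:4]`. Set beside the reactant, it shows that C7-O1 forms and C4-N2 breaks. C6-C4 rises to a double bond, and C7-C6 ends as a double bond too, while O1 stays on N2.

The step drawn here, read from left to right, is a [2,3] shift of propargylamine N-oxides to O-allenyl hydroxylamines.

One bond forms and one breaks in this step, so the open question is how they share the work. How long are they at the saddle point, and which has come further?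

Here the charges are IAO charges and the bond orders are of Wiberg's kind, in the IAO basis, at B3LYP-D3(BJ)/def2-SVP. The optimised saddle point, with a single imaginary frequency of 125i cm-1, has 2.19 Å for C7-O1 and 2.08 Å for C4-N2 at the transition state. The breaking bond starts from C4-N2 measuring 1.54 Å at the reactant end of the path. Its partner ends with C7-O1 measuring 1.38 Å at the product end of the path.

In terms of bond order, C7-O1 has made 24% of its change in bond order at the transition state, and C4-N2 has made 53% of its change in bond order. C4-N2 is further along than C7-O1 at the transition state.

Where does that place the saddle point between reactant and product? Here on average the two forming and breaking bonds stand at 39% of their change in bond order at the transition state, and the saddle point is early.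

What happens to the charge on O1 and C4? The oxygen has O1 with a charge of -0.70 e at the reactant end of the path and O1 with a charge of -0.47 e at the transition state. The methylene carbon has C4 with a charge of -0.17 e at the reactant end of the path and C4 with a charge of -0.25 e at the transition state.

How high is the saddle point, and where does the step end? In what comes now, energies are given in electronic energy at ωB97X-D/def2-SVP//B3LYP-D3(BJ)/def2-SVP in the gas phase and a barrier is counted from the reactant at its lowest located minimum, unless something else is named. The step has a barrier that comes to 20.4 kcal/mol in electronic energy above the reactant at its lowest located minimum at ωB97X-D/def2-SVP//B3LYP-D3(BJ)/def2-SVP in the gas phase. The path closes with a -18.2 kcal/mol reaction energy in electronic energy between the reactant and the product, each at its lowest located minimum at ωB97X-D/def2-SVP//B3LYP-D3(BJ)/def2-SVP in the gas phase. On the same geometries the more reliable ωB97M-V/def2-TZVP gives this step a barrier of 24.5 kcal/mol and a reaction energy of -12.8 kcal/mol.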